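As drawn, the reaction `CCC/[N:9]=[CH:6]/[N:8](C)[C:5](C)=O>>CCC[N:9](/[CH:6]=[N:8]/C)[C:5](C)=O` carries a propyl group on N9, a methyl group and an acetyl group on N8, and a single hydrogen on C6, the carbon between the two nitrogens. The step drawn here, read from left to right, is a 1,3-shift of an acyl group between the two nitrogens of an amidine. The reactant `CCC/[N:9]=[CH:6]/[N:8](C)[C:5](C)=O` is an open chain with no ring in it and no formal charge on any atom. N9 has two neighbours, the methylene end of the propyl group and C6, and its bond to C6 is drawn double. N8 is singly bonded to three carbons: C6, the methyl carbon and C5. Neither nitrogen bears a hydrogen. C5 is the carbonyl carbon of the acetyl group, and it bears the carbonyl oxygen, a methyl group and N8. The atoms C5, N8, C6 and N9 form an unbranched run of four in that order, and C5 and N9 stand at its two ends, with no bond between them in the reactant. All four bonds that change lie along this run or close it. C5-N8 breaks, and C6-N9 drops to a single bond. In the product `CCC[N:9](/[CH:6]=[N:8]/C)[C:5](C)=O`, C5-N9 forms and N8-C6 rises to a double bond: N9 now bears the propyl group, the acetyl group and C6, while N8 bears its methyl group and C6 alone. The carbon-oxygen double bond, the hydrogen on C6 and both alkyl groups on the nitrogens are drawn the same on the two sides. On geometries from B3LYP-D3(BJ)/def2-SVP throughout: electronic energies in the gas phase, with barriers from the reactant at its lowest located minimum. -0.8 kcal/mol: by so much this step's barrier moves from B3LYP/def2-SVP, 40.3 kcal/mol, to B3LYP-D3(BJ)/def2-SVP, 39.5 kcal/mol. Its class, 59 steps computed alike, has a median of -0.1 kcal/mol for that change, with eight of ten from -1.0 kcal/mol to +0.8 kcal/mol: this step lies inside that span. Between B3LYP/def2-SVP and B3LYP-D3(BJ)/def2-SVP the class's median move is small, -0.1 kcal/mol: on a next step of this class computed alike it is the allowance that counts: 0.9 kcal/mol around the barrier at B3LYP/def2-SVP with the median added, as in eight of ten or more of these steps. For this step too the sum came within the allowance: 40.2 kcal/mol, 0.7 kcal/mol from its barrier at B3LYP-D3(BJ)/def2-SVP; with nothing added the two barriers lie 0.8 kcal/mol apart; this step is one of the 59 steps counted.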